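Let's begin with what you can read off the drawing, the groups on and next to the reacting atoms, here in the reaction as drawn: `C[C:5](C)=[S+:8][O-:3].COC(OC)[C:6]#[CH:1]>>COC(OC)[C:6]1=[CH:1][O:3][S:8][C:5]1(C)C`. As drawn, from left to right, this step is a 1,3-dipolar cycloaddition of a sulfine (a thiocarbonyl oxide) to an alkyne.

What sits at C5 in the sulfine `C[C:5](C)=[S+:8][O-:3]`? Two methyl groups, and a double bond to S8, which carries the formal positive charge and holds O3, the atom with the formal negative charge. And on the other partner? The alkyne `[CH:1]#[C:6]C(OC)OC` is terminal: C1 bears one hydrogen, and C6 bears a carbon with two methoxy groups and one hydrogen. Now you pair the ends. Which atom goes to which? Two bonds form: C5-C6 joins the carbon with the two methyl groups to the alkyne carbon that bears the methoxy-substituted carbon, and O3-C1 joins the oxygen to the alkyne carbon with the hydrogen. What is gone? No bond breaks as drawn. C5-S8 drops to a single bond, and C6-C1, a triple bond on the left, stands as a double bond on the right. The product `COC(OC)[C:6]1=[CH:1][O:3][S:8][C:5]1(C)C` carries no formal charges, and its ring has five members: C5, C6, C1, O3 and S8.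

One set of geometries, optimised at B3LYP-D3(BJ)/def2-SVP, serves both levels; electronic energies in the gas phase are used throughout; each reaction energy is taken between the separate, relaxed molecules of the two sides. From B3LYP-D3(BJ)/def2-SVP to ωB97M-V/def2-TZVP this step's reaction energy goes from -63.1 kcal/mol to -50.4 kcal/mol; that is a shift of +12.7 kcal/mol. In this class, with 679 steps counted, the shift has a median of +11.6 kcal/mol, eight of ten from +9.0 kcal/mol to +13.7 kcal/mol; among those counted, this step lies inside that span. For a further step of this class, add 11.6 kcal/mol to the value at B3LYP-D3(BJ)/def2-SVP, and the result estimates its reaction energy at ωB97M-V/def2-TZVP; the margin is 2.6 kcal/mol (how far the span above reaches from its median); such a margin covers the move from one level to the other and says nothing of the error left at the second. Applied to this step, the rule turns -63.1 kcal/mol into -51.5 kcal/mol (plus 11.6 kcal/mol), against -50.4 kcal/mol at ωB97M-V/def2-TZVP; 1.1 kcal/mol apart, inside the margin.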